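`CS[C:1]1=[C:4](C)[C@@H:9]2[C:10](=O)[O:7][C@H:6]1[C:11](C(F)(F)F)=[CH:8]2>>O=[C:10]=[O:7].CS[c:1]1[cH:6][c:11](C(F)(F)F)[cH:8][cH:9][c:4]1C`

`CO[C:11]1=[CH:8][C@@H:9]2[C:10](=O)[O:7][C@H:6]1[C:1](SC)=[C:4]2C>>CO[c:11]1[cH:8][cH:9][c:4](C)[c:1](SC)[cH:6]1.O=[C:10]=[O:7]`

Read from left to right, both reactions drawn here are of one class: each is a retro-Diels-Alder loss of carbon dioxide from the bicyclic adduct of a 2-pyrone and an alkyne.

The two structures differ at one position: C11 bears a trifluoromethyl group in the trifluoromethyl member and a methoxy group in the methoxy member. Everything else is drawn alike in the two reactants, except that their skeletons are drawn as mirror images, which does not affect the barriers. Each is a bridged bicyclic lactone whose bridgehead atoms, C6 and C9, each carry one hydrogen. Three bridges span them: C1 and C4, joined by a double bond; C11 and C8, also joined by a double bond; and the lactone unit, in which O7 sits on C6 and the carbonyl carbon C10 sits on C9. A methylthio group stands on C1 and a methyl group on C4.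

In both reactions two bonds break, C9-C10 and C6-O7, and no bond forms between atoms that were previously apart. C10 and O7 stay joined, O7-C10 rises to a double bond, and the lactone bridge departs as carbon dioxide. The remaining carbon ring, C1, C4, C9, C8, C11 and C6, becomes a benzene ring that keeps the methylthio, methyl and varied groups on their original atoms. The varied group sits next to a reacting atom: C11 is bonded directly to C6, which loses its bond to O7, while C11 itself neither gains nor loses a bond to another atom. C8 stands between C11 and C9, the other bridgehead that loses a bond.

The numbers compared are electronic energies at B3LYP-D3(BJ)/def2-SVP; no structure is optimised anew in the solvent model: the geometries are the gas-phase ones; at 1.0 kcal/mol or less a gap counts as too close to call; a barrier means, for both members, the height above the reactant at its lowest located minimum.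

In the gas phase the calculation gives 16.5 kcal/mol for the trifluoromethyl member and 18.0 kcal/mol for the methoxy member: the trifluoromethyl member has the lower barrier, by 1.5 kcal/mol.

The barriers in a conductor-like polarizable continuum model of toluene are 16.0 kcal/mol for the trifluoromethyl member and 17.1 kcal/mol for the methoxy member; between the two lies a gap of 1.1 kcal/mol, the trifluoromethyl member being the lower.

The barriers move by -0.5 kcal/mol for the trifluoromethyl member and by -0.9 kcal/mol for the methoxy member between the gas phase and the conductor-like model of toluene: the gap (the methoxy member's barrier less the trifluoromethyl member's) goes from +1.5 kcal/mol to +1.1 kcal/mol and so moves by 0.4 kcal/mol.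

With 329 pairs of 247 reactions of this class counted, a single barrier moves by a median of 0.5 kcal/mol, the gap of a pair by a median of 0.2 kcal/mol, signs left aside; eight of ten gaps stay within 0.4 kcal/mol; the order that is called in the gas phase, in 129 pairs, stands in the conductor-like model of toluene in 115, is turned round in none and is too close to call in 14; the class's count takes in this pair too.

As for a further pair of this class, the gap in the gas phase carries over to the conductor-like model of toluene as it is, within 0.4 kcal/mol in eight cases of ten; a single barrier is another matter: its median move, 0.5 kcal/mol, is at least twice the gap's, 0.2 kcal/mol; none of these numbers says how accurate the continuum model is.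

Worked on this pair: a move of 0.4 kcal/mol, within the allowance of 0.4 kcal/mol; the trifluoromethyl member has the lower barrier in the gas phase and in the conductor-like model of toluene alike: the order holds.

How often such an estimate holds was counted on some computed cases of the class; for further cases it may hold less often.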